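`FC(F)(F)c1ccc[n:1][c:2]1[N:7]=[N+:3]=[N-:9]>>FC(F)(F)c1ccc[n:1]2[n:9][n:3][n:7][c:2]12`

`CCc1ccc[n:1][c:2]1[N:7]=[N+:3]=[N-:9]>>CCc1ccc[n:1]2[c:2]1[n:7][n:3][n:9]2`

The two reactions drawn here belong to one class: read from left to right, each is an azide-tetrazole ring closure.

The trifluoromethyl member and the ethyl member share everything that reacts: each starts from a pyridine ring with an azide group on C2, the ring carbon bonded to the ring nitrogen N1. The azide is a chain of three nitrogens, attached through N7, with N3 in the middle carrying a formal plus charge and N9 at the end carrying a formal minus charge. In both reactions the end of that chain joins the ring nitrogen: the N1-N9 bond forms, and no bond breaks as drawn. The C2-N7 bond gains double-bond character. The atoms N1, C2, N7, N3 and N9 now make a five-membered ring. The one group that is changed stands on the other ring carbon bonded to C2: a trifluoromethyl group in the trifluoromethyl member, an ethyl group in the ethyl member. That carbon carries no label and neither gains nor loses a bond; it sits next to C2 and two bonds from N1. Each product is a neutral bicycle, a tetrazole ring fused to the six-membered ring through N1 and C2, with the changed group still on its carbon.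

Every barrier below is computed at B3LYP-D3(BJ)/def2-SVP in the gas phase; two barriers that lie 1.0 kcal/mol or less apart count as too close to call; no structure is optimised anew for the other kind of energy: geometries and harmonic frequencies are those of B3LYP-D3(BJ)/def2-SVP; a barrier means, for both members, the height above the reactant at its lowest located minimum; for the free energies every molecule counts as an ideal gas at 1 atm and 298.15 K. The barriers in electronic energy are 21.0 kcal/mol for the trifluoromethyl member and 19.5 kcal/mol for the ethyl member, a gap of 1.5 kcal/mol with the ethyl member as the lower. For the trifluoromethyl member the barrier in free energy is 21.2 kcal/mol, for the ethyl member it is 19.8 kcal/mol: the ethyl member has the lower barrier, by 1.4 kcal/mol. Between electronic energy and free energy the two barriers move by +0.2 kcal/mol (the trifluoromethyl member) and +0.3 kcal/mol (the ethyl member); the ethyl member's barrier less the trifluoromethyl member's makes a gap of -1.5 kcal/mol before the change and of -1.4 kcal/mol after, a move of 0.1 kcal/mol. Across 442 counted pairs of 386 reactions in this class, 0.3 kcal/mol is the median size of a barrier's move and 0.1 kcal/mol that of a gap's; eight of ten gaps move by 0.3 kcal/mol or less; the order that is called in electronic energy, in 85 pairs, stands in free energy in 82, is turned round in none and is too close to call in 3; this pair is among those counted. If a further pair of this class is in question, the estimate of the gap in free energy is the gap in electronic energy, to within 0.3 kcal/mol in eight cases of ten; the barriers themselves move at least twice as far: 0.3 kcal/mol in the median against 0.1 kcal/mol; the 0.3 kcal/mol comes from the spread of the gaps' moves and says nothing of the error of the harmonic treatment. For this pair the gap's move is 0.1 kcal/mol: within the 0.3 kcal/mol that covers eight cases of ten; and the order stands: the lower barrier is the ethyl member's in electronic energy and in free energy.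

How often such an estimate holds was counted on some computed cases of the class; for further cases it may hold less often.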